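How much of the new ring bond exists when this molecule crosses its saddle point? Drawn with labels, the step is `COc1ccccc1[C-:4]([CH:8]=[CH2:7])[N+:6]#[C:9]C>>COc1ccccc1[C:4]1=[CH:8][CH2:7][C:9](C)=[N:6]1`. The step drawn here, read from left to right, is a 1,5-electrocyclisation of a C-vinyl nitrile ylide.

On the left, C4 carries the formal negative charge, the aryl ring with its neighbouring methoxy group, and the vinyl group made of C8 and C7. N6 carries the formal positive charge and is triply bonded to C9, which bears a methyl group. One bond forms, C9-C7, and it closes a five-membered ring of C4, C8, C7, C9 and N6. In the drawing, C4-C8 rises to a double bond and C8-C7 drops to a single bond, while C9-N6 is triple on the left and double on the right. How long is the forming bond at the saddle point, and how far have these bonds moved?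

The optimised saddle point, with a single imaginary frequency of 384i cm-1, has C9-C7 measuring 2.43 Å at the transition state. The closed ring has C9-C7 measuring 1.51 Å at the product end of the path. In what comes next, by bond order is meant the Wiberg bond order in the IAO basis, by charge the IAO charge, at B3LYP-D3(BJ)/def2-SVP. The calculation finds a bond order of 0.30 for C9-C7 at the transition state, and C9-C7 has made 23% of its change in bond order. The transition state is early. The other drawn changes stand at a bond order of 1.28 for C4-C8 at the transition state, a bond order of 1.61 for C8-C7 and a bond order of 1.94 for C9-N6. Along the path the bonds change in one stage.

What happens to the charges at the two ends of the forming bond? For C9 the comparison is -0.02 e on C9 at the reactant end of the path against 0.06 e on C9 at the transition state. For C7 it is -0.32 e on C7 at the reactant end of the path against -0.33 e on C7 at the transition state.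

How high is the climb, and where does the step end? For the energetics, energies are given in electronic energy at ωB97M-V/def2-TZVP//B3LYP-D3(BJ)/def2-SVP in the gas phase, unless something else is named, and a barrier is counted from the minimum at the reactant end of the path. The calculation gives a barrier of 8.9 kcal/mol in electronic energy above the minimum at the reactant end of the path at ωB97M-V/def2-TZVP//B3LYP-D3(BJ)/def2-SVP in the gas phase. The step ends with a reaction energy of -53.4 kcal/mol in electronic energy between the minima at the two ends of the path at ωB97M-V/def2-TZVP//B3LYP-D3(BJ)/def2-SVP in the gas phase.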